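`C[CH:2]=[C:3]=O.Fc1cc(F)cc([CH:1]=[O:8])c1>>C[C@H:2]1[C:3](=O)[O:8][C@H:1]1c1cc(F)cc(F)c1`

`C[CH:2]=[C:3]=O.C1COC([CH:1]=[O:8])O1>>C[C@@H:2]1[C:3](=O)[O:8][C@@H:1]1C1OCCO1`

Taken from left to right as drawn, the one reaction is a [2+2] cycloaddition of a ketene with a carbonyl compound to a beta-lactone and so is the other.

The single change between the two reactions is the group on C1: the 3,5-difluorophenyl member carries a benzene ring bearing two fluorine atoms, and the 1,3-dioxolan-2-yl member carries a saturated ring of three carbon and two oxygen atoms, attached through the carbon that stands between the two oxygens. On the left-hand side of each reaction stand two molecules. One, the same in both members, is the ketene, in which C2 bears a methyl group and a double bond to C3, and C3 a double bond to its oxygen. The other is an aldehyde, with C1 doubly bonded to O8. On the right-hand side stands one molecule, a beta-lactone with a four-membered ring. Two new bonds appear in both reactions: C2-C1 forms between the ketene's methyl-bearing carbon and the aldehyde carbon, and C3-O8 forms between the ketene's central carbon and the aldehyde oxygen. C2-C3 and C1-O8, each double on the left-hand side, each drops to a single bond. The changed group sits directly on C1, an atom whose bonds change: on the left-hand side C1 is the aldehyde carbon, and on the right-hand side it is the ring carbon bonded to O8 and C2.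

A reaction energy is, for both members, the difference between the separate, relaxed molecules of the two sides, left-hand side subtracted from right-hand side; the four numbers rest on the structures optimised in the gas phase; only the medium changes; the reaction energies stay electronic and at B3LYP-D3(BJ)/def2-SVP; reaction energies are ranked with their signs, the more negative being the lower, and not ranked at 1.0 kcal/mol or less apart. Taken in the gas phase, the reaction energy is -30.7 kcal/mol in the 3,5-difluorophenyl member's case and -39.3 kcal/mol in the 1,3-dioxolan-2-yl member's: a difference of 8.6 kcal/mol, and the 1,3-dioxolan-2-yl member lies lower. In a conductor-like polarizable continuum model of toluene the reaction energy of the 3,5-difluorophenyl member is -31.0 kcal/mol and that of the 1,3-dioxolan-2-yl member -39.2 kcal/mol: a difference of 8.2 kcal/mol, and the 1,3-dioxolan-2-yl member lies lower. The difference, the 1,3-dioxolan-2-yl member's reaction energy less the 3,5-difluorophenyl member's, is what a formal exchange would cost or give: the 1,3-dioxolan-2-yl member's reaction forwards together with the 3,5-difluorophenyl member's backwards. From the gas phase to the conductor-like model of toluene, -0.3 kcal/mol is the shift of the 3,5-difluorophenyl member's reaction energy and +0.1 kcal/mol that of the 1,3-dioxolan-2-yl member's; that takes the difference from -8.6 kcal/mol to -8.2 kcal/mol: a change of 0.4 kcal/mol. In this class, where 461 pairs of 357 reactions are counted, a reaction energy shifts by 0.2 kcal/mol in the median, a difference by 0.2 kcal/mol (sizes only); eight in ten differences change by 0.4 kcal/mol at most; of 393 pairs with a lower member in the gas phase, that member is still the lower in the conductor-like model of toluene in 387, the other one in none, and the call is too close in 6; that count includes this pair. If a further pair from the class is to be judged, the difference in the gas phase is kept as the estimate in the conductor-like model of toluene, with 0.4 kcal/mol either way covering eight cases out of ten; of the 393 ranked pairs the ranking survives in 387; for a single reaction energy the median shift, 0.2 kcal/mol, is not above the 0.2 kcal/mol by which a difference changes; agreement between the two settings is counted; the accuracy of the continuum model is a separate matter. In this pair the difference changes by 0.4 kcal/mol, within the rule's 0.4 kcal/mol; the 1,3-dioxolan-2-yl member stays the lower member, in the gas phase and in the conductor-like model of toluene.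

How often such an estimate holds was counted on some computed cases of the class; for further cases it may hold less often.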